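`CC[C:8]#[N+:1][O-:3].CS[C:7](C)=[CH2:2]`

Notes to self, for later. Five atoms make up the ring in which the bonds change: C8, N1 and O3 from one partner, C7 and C2 from the other. The reaction as drawn is `CC[C:8]#[N+:1][O-:3].CS[C:7](C)=[CH2:2]>>CC[C:8]1=[N:1][O:3][CH2:2][C@@:7]1(C)SC`. As drawn, from left to right, this step is a 1,3-dipolar cycloaddition of a nitrile oxide to an alkene.

Reading the left side atom by atom: in `CC[C:8]#[N+:1][O-:3]` an ethyl group sits on C8, C8 is triple-bonded to N1, N1 carries the formal positive charge, and O3, bonded to N1, carries the formal negative charge. In `[CH2:2]=[C:7](C)SC`, C7 is double-bonded to the methylene end C2, and C7 also bears a methyl group and a sulfur atom with a methyl group of its own.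

Now the right side, `CC[C:8]1=[N:1][O:3][CH2:2][C@@:7]1(C)SC`. Going round the ring, the atoms read C8, N1, O3, C2, C7 and back to C8. The ethyl group stays on C8, and C7 keeps its methyl group and its sulfur, and is drawn as a stereocentre. N1 and O3 carry no formal charge in this drawing.

Two bonds form: C8-C7 and O3-C2. C7-C2 drops to a single bond. C8-N1 is drawn triple on the left and double on the right.

One convention for these notes: here the level is B3LYP-D3(BJ)/def2-SVP in the gas phase, energies are told in electronic energy and a barrier is measured from the complex of the two partners, save where something else is named. Also, the bond orders are of Wiberg's kind, in the IAO basis.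

Where does the transition state lie? 36% of the stretch of the path in which the bonds change lies before the transition state. How far have the two forming bonds come at that point? At the transition state the two forming bonds stand, on average, at 30% of their change in bond order; under 40% counts as early and over 60% as late, so it is early; the per cent of the stretch measures something else, the place on the way. How high is the transition state? The calculation puts the climb at a barrier of 20.8 kcal/mol at B3LYP-D3(BJ)/def2-SVP in the gas phase, in electronic energy, above the complex of the two partners. The second figure for the same climb is a barrier of 23.6 kcal/mol at ωB97M-V/def2-TZVP//B3LYP-D3(BJ)/def2-SVP in the gas phase, in electronic energy, above the complex of the two partners. The path runs in one stage.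

What do C8-C7 and O3-C2 look like a stretch beyond the transition state? 51% into the stretch of the path in which the bonds change, the electronic energy at B3LYP-D3(BJ)/def2-SVP in the gas phase stands at 17.6 kcal/mol above the complex of the two partners; C8-C7 is 2.02 Å long (bond order 0.53), O3-C2 is 2.11 Å long (0.45). And where do C8-C7 and O3-C2 stand close to the end of the stretch? 99% into that stretch the energy stands at -23.9 kcal/mol; C8-C7 is 1.58 Å long (bond order 0.94), O3-C2 is 1.60 Å long (0.87).

The path goes on beyond the point at 99% of that stretch: the energy there is still 9.8 kcal/mol above the minimum at the product end of the path. The step as a whole carries a -33.7 kcal/mol reaction energy at B3LYP-D3(BJ)/def2-SVP in the gas phase, in electronic energy, between the minima at the two ends of the path. On the same geometries the more reliable ωB97M-V/def2-TZVP gives this step a reaction energy of -41.2 kcal/mol.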